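`[Cl:2][C:5][Cl:9].CC(C)(c1ccc(C(F)(F)F)cc1)[C:4]#[CH:8]>>CC(C)(c1ccc(C(F)(F)F)cc1)[C:4]1=[CH:8][C:5]1([Cl:2])[Cl:9]`

`[Cl:2][C:5][Cl:9].COC(=O)OC(C)(C)[C:4]#[CH:8]>>COC(=O)OC(C)(C)[C:4]1=[CH:8][C:5]1([Cl:2])[Cl:9]`

The pair shown is made of two reactions of a single class: each time, from left to right as drawn, an addition of a singlet carbene to an alkyne (a cyclopropene forms).

Both reactions use the same carbene and the same kind of terminal alkyne. The left-hand side of each holds two molecules. One is the carbene, its carbon C5 carrying the two chlorines Cl2 and Cl9. The other is the alkyne, with C8 at the open end bearing a hydrogen and C4 joined to a carbon that carries two methyl groups. The right-hand side of each is one molecule with a three-membered all-carbon ring, a cyclopropene. In that product C5 is bonded to both C4 and C8, so the new bonds are C5-C4 and C5-C8. C8-C4, a triple bond on the left-hand side, is a double bond in the ring on the right-hand side. No bond is gone as drawn. The one group that differs hangs on the dimethyl carbon. In the 4-(trifluoromethyl)phenyl member that carbon holds a benzene ring through one ring carbon, with the trifluoromethyl group at the opposite ring position. In the methoxycarbonyloxy member it holds an oxygen, which continues through a carbonyl carbon to a second oxygen and a methyl group. On both sides of each reaction this group stands on no atom whose bonds change: its carrier is the carbon next to C4, beside the triple bond on the left-hand side and beside the ring on the right-hand side.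

The four reaction energies are electronic energies, computed for the gas phase; the same structures, those optimised at B3LYP-D3(BJ)/def2-SVP, are used at both levels; reaction energies are ranked with their signs, the more negative being the lower, and not ranked at 1.0 kcal/mol or less apart; either member's reaction energy is a difference between the separate, relaxed molecules of the two sides: right-hand side less left-hand side.

The 4-(trifluoromethyl)phenyl member has a reaction energy of -73.9 kcal/mol at B3LYP-D3(BJ)/def2-SVP, the methoxycarbonyloxy member one of -75.6 kcal/mol, so that the methoxycarbonyloxy member lies 1.7 kcal/mol lower.

The 4-(trifluoromethyl)phenyl member's reaction energy at B3LYP-D3(BJ)/def2-TZVP amounts to -64.8 kcal/mol, the methoxycarbonyloxy member's to -65.9 kcal/mol; the difference comes to 1.1 kcal/mol, and the lower value belongs to the methoxycarbonyloxy member.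

Subtracting the 4-(trifluoromethyl)phenyl member's reaction energy from the methoxycarbonyloxy member's gives the energy of a formal exchange: the methoxycarbonyloxy member's reaction forwards, the 4-(trifluoromethyl)phenyl member's backwards.

The 4-(trifluoromethyl)phenyl member's reaction energy shifts by +9.1 kcal/mol between B3LYP-D3(BJ)/def2-SVP and B3LYP-D3(BJ)/def2-TZVP; the methoxycarbonyloxy member's shifts by +9.7 kcal/mol; with its sign, the difference is -1.7 kcal/mol before and -1.1 kcal/mol after the change, 0.6 kcal/mol apart.

For this class the count runs over 249 pairs, which draw on 147 reactions: signs aside, the median is 8.6 kcal/mol for a reaction energy's shift and 0.4 kcal/mol for a difference's change, and 1.0 kcal/mol bounds the change in eight pairs out of ten; a lower member can be named at B3LYP-D3(BJ)/def2-SVP in 101 pairs: at B3LYP-D3(BJ)/def2-TZVP the same member is lower in 60, the other in none, and the call is too close in 41; this pair is one of the pairs counted for the class.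

For one more pair from the class, the difference at B3LYP-D3(BJ)/def2-TZVP can be put equal to the one at B3LYP-D3(BJ)/def2-SVP, a rule that is off by 1.0 kcal/mol or less eight times out of ten; in 60 of the 101 ranked pairs the lower member stays the same; for a single reaction energy the median shift is 8.6 kcal/mol: at least twice a difference's 0.4 kcal/mol; whether either level is right in itself, these counts do not say.

This pair's own difference changes by 0.6 kcal/mol between the two settings, within the rule's 1.0 kcal/mol; and the methoxycarbonyloxy member keeps the lower reaction energy from B3LYP-D3(BJ)/def2-SVP to B3LYP-D3(BJ)/def2-TZVP.

How often such an estimate holds was counted on some computed cases of the class; for further cases it may hold less often.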